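The forecaster thought at once of a methyl group handed from one nitrogen to another. That much can be read off the drawing. In `NN[NH:1][CH2:2][NH:7][CH3:3]` the methyl carbon C3 sits on N7, N7 is joined to the methylene carbon C2, and C2 is joined to N1, which carries a hydrogen and the rest of the nitrogen chain. The products are `[NH:7]=[CH2:2]` and `NN[NH:1][CH3:3]`. C3-N1 forms, C3-N7 breaks, C2-N1 breaks, and C2-N7 rises to a double bond. The reacting atoms N1, C2, N7 and C3 close a ring of four atoms at the transition state.

What would such a ring cost? The forecaster pictured a substitution at the methyl carbon that would be forced into an acute angle at C3. It reasoned that the methyl group has no substituent that could steady a partly bonded carbon, and that no conjugating group would help either. The forecaster concluded that a saturated carbon moving between two heteroatoms through four centres should meet a high barrier, and it guessed a value on those grounds.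

Where on the path would the saddle point lie? The forecaster assumed that the step would be close to thermoneutral, since it thought one single bond from carbon to nitrogen would be traded for another, a mistaken tally, as the step also trades the C2-N1 single bond for a C2-N7 π bond. It inferred that the transition state should be central. The forecaster expected both C2-N1 and C3-N1 to be stretched there to much the same extent, and it expected C3-N1 to be slightly the longer of the two.

What has to be known before any of this can be weighed? The geometry of the saddle point, to begin with. The optimised structure has a single imaginary frequency of 487i cm-1, and it shows a C3-N1 distance of 2.03 Å at the transition state. On that contact, the forecast of 2.10 Å for C3-N1 was 0.07 Å too long, which counts as a hit. The partner bond on the other side of the methyl carbon comes next: C3-N1 at the transition state, 2.03 Å, is shorter than C3-N7, 2.34 Å.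

How much has the methylene carbon let go of N1? The bond starts from a C2-N1 distance of 1.45 Å at the reactant end of the path. At the saddle point the calculation finds a C2-N1 distance of 1.50 Å at the transition state. The forecast of 2.00 Å for C2-N1 was 0.50 Å too long.

Lengths alone do not say how far a bond has changed, and a second measure is needed. A word on definitions: charges are IAO charges and bond orders are Wiberg bond orders in the IAO basis, at B3LYP-D3(BJ)/def2-SVP. By that measure C3-N1 has covered 44% of the way to its product bond order at the transition state, and C3-N7 has covered 58% of the way to its product bond order. For the third bond, C2-N1 has covered 11% of the way to its product bond order. What moves in the imaginary mode can be asked as well: C3-N1 makes up 52% of the stretching of the three forming and breaking bonds in the imaginary mode, C3-N7 makes up 45% of the stretching of the three forming and breaking bonds in the imaginary mode, and C2-N1 makes up 3% of the stretching of the three forming and breaking bonds in the imaginary mode. As for the sequence, along the path C3-N1 changes before C2-N1, and along the path C3-N7 changes before C2-N1. The path has a single stage. Over the whole set, the three forming and breaking bonds have made 38% of their change in bond order on average at the transition state. That brings up the place of the saddle point on the path: the blind forecast that the transition state would be central does not hold: the saddle point is early.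

What happens to the charge while the methyl group is between its two nitrogens? N7 goes from a charge of -0.39 e on N7 at the reactant end of the path to a charge of -0.65 e on N7 at the transition state. N1 goes from a charge of -0.32 e on N1 at the reactant end of the path to a charge of -0.15 e on N1 at the transition state.

The energies remain, and they need a convention: barriers are counted from the minimum at the reactant end of the path; unless something else is named they are given in electronic energy, in the gas phase, at ωB97M-V/def2-TZVP//B3LYP-D3(BJ)/def2-SVP. Between the two ends the computed path has a reaction energy of 16.0 kcal/mol in electronic energy between the minima at the two ends of the path at ωB97M-V/def2-TZVP//B3LYP-D3(BJ)/def2-SVP in the gas phase. At this level the step is more uphill than the forecaster's guess of close to thermoneutral. How high is the climb to the four-membered ring? The answer is a 91.8 kcal/mol barrier in electronic energy above the minimum at the reactant end of the path at ωB97M-V/def2-TZVP//B3LYP-D3(BJ)/def2-SVP in the gas phase. Against this number, the blind forecast of 50.0 kcal/mol for the barrier in electronic energy above the minimum at the reactant end of the path at ωB97M-V/def2-TZVP//B3LYP-D3(BJ)/def2-SVP in the gas phase was 41.8 kcal/mol too low.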